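Which bonds have to be made and broken in `N#CC[C:8]1=[C:4](C#N)[C:2](=[O:5])[C:7](=[O:10])[O:1]1>>N#CC[C:8]([C:4](C#N)=[C:2]=[O:5])=[O:1].[C-:7]#[O+:10]`? Two break, O1-C7 and C7-C2, and no new bond forms. Read the rest off the drawing with me. The reactant has a five-membered ring of O1, C7, C2, C4 and C8. What leaves? C7 and O10, as carbon monoxide. What stays behind is an open chain: C4-C8 drops to a single bond, while C2-C4 and O1-C8 each rise to a double bond. In the departing carbon monoxide, C7-O10 rises to a triple bond. The step drawn here, read from left to right, is a loss of carbon monoxide from a furan-2,3-dione to an alpha-oxoketene.

The saddle point and the minima on both sides were optimised at B3LYP-D3(BJ)/def2-SVP, and every other level you meet today is a single point on those structures. So you have two questions. How high is the barrier to losing carbon monoxide, and what does each level give for it?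

Unless something else is named, barriers are counted from the reactant at its lowest located minimum and given in electronic energy, in the gas phase, at B3LYP-D3(BJ)/def2-SVP. The calculation gives a barrier that comes to 24.9 kcal/mol in electronic energy above the reactant at its lowest located minimum at B3LYP-D3(BJ)/def2-SVP in the gas phase. The single points start with a barrier that comes to 24.4 kcal/mol in electronic energy above the reactant at its lowest located minimum at B3LYP/6-31G(d)//B3LYP-D3(BJ)/def2-SVP in the gas phase. Put the dispersion term on that same basis set and you have a barrier that comes to 23.3 kcal/mol in electronic energy above the reactant at its lowest located minimum at B3LYP-D3(BJ)/6-31G(d)//B3LYP-D3(BJ)/def2-SVP in the gas phase. Another functional with another basis set brings a barrier that comes to 28.6 kcal/mol in electronic energy above the reactant at its lowest located minimum at PBE0-D3(BJ)/def2-TZVP//B3LYP-D3(BJ)/def2-SVP in the gas phase. The final level in the set yields a barrier that comes to 26.0 kcal/mol in electronic energy above the reactant at its lowest located minimum at ωB97X-D/def2-TZVP//B3LYP-D3(BJ)/def2-SVP in the gas phase.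

And the two sides of the reaction? Take the levels in the same order. You start from a 19.4 kcal/mol reaction energy in electronic energy between the separate, relaxed molecules of the two sides at B3LYP-D3(BJ)/def2-SVP in the gas phase. The next two levels give a 16.4 kcal/mol reaction energy in electronic energy between the separate, relaxed molecules of the two sides at B3LYP/6-31G(d)//B3LYP-D3(BJ)/def2-SVP in the gas phase and a 19.3 kcal/mol reaction energy in electronic energy between the separate, relaxed molecules of the two sides at B3LYP-D3(BJ)/6-31G(d)//B3LYP-D3(BJ)/def2-SVP in the gas phase. The final two give a 22.1 kcal/mol reaction energy in electronic energy between the separate, relaxed molecules of the two sides at PBE0-D3(BJ)/def2-TZVP//B3LYP-D3(BJ)/def2-SVP in the gas phase and a 13.7 kcal/mol reaction energy in electronic energy between the separate, relaxed molecules of the two sides at ωB97X-D/def2-TZVP//B3LYP-D3(BJ)/def2-SVP in the gas phase.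

Now set each barrier beside the one from the geometry's own level, again in order. Here is the opening single point: with B3LYP-D3(BJ)/def2-SVP as the reference, B3LYP/6-31G(d)//B3LYP-D3(BJ)/def2-SVP moves the barrier, counted from the reactant at its lowest located minimum, by no more than 0.5 kcal/mol, in electronic energy in the gas phase: the two values count as about the same. Now the one with the dispersion term: with B3LYP-D3(BJ)/def2-SVP as the reference, B3LYP-D3(BJ)/6-31G(d)//B3LYP-D3(BJ)/def2-SVP gives a barrier, counted from the reactant at its lowest located minimum, that is 1.6 kcal/mol lower, in electronic energy in the gas phase. On to the other functional: with B3LYP-D3(BJ)/def2-SVP as the reference, PBE0-D3(BJ)/def2-TZVP//B3LYP-D3(BJ)/def2-SVP gives a barrier, counted from the reactant at its lowest located minimum, that is 3.7 kcal/mol higher, in electronic energy in the gas phase. And for the final level of the set, with B3LYP-D3(BJ)/def2-SVP as the reference, ωB97X-D/def2-TZVP//B3LYP-D3(BJ)/def2-SVP gives a barrier, counted from the reactant at its lowest located minimum, that is 1.1 kcal/mol higher, in electronic energy in the gas phase.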